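`C[C:7]([O:4][C@H:5](C1CCCC1)[CH:1]=[CH2:3])=[NH:6]`

N6-C3 has to form and O4-C5 has to break in this reaction: `C[C:7]([O:4][C@H:5](C1CCCC1)[CH:1]=[CH2:3])=[NH:6]>>C[C:7](=[O:4])[NH:6][CH2:3]/[CH:1]=[CH:5]/C1CCCC1`. As drawn, from left to right, this step is a [3,3]-sigmatropic rearrangement of an allylic imidate to an amide (the Overman type). The reactant is an imidate in which C7 carries a methyl group, a single bond to O4 and a double bond to N6, and N6 bears one hydrogen. O4 is attached to C5, a stereocentre that bears one hydrogen, a cyclopentyl group and the vinyl group of C1 and C3, with C3 as its methylene end. The product is an amide. Its C7-O4 rises to a double bond, while N6-C7 drops to a single bond, and N6 now holds C3, a methylene group, besides one hydrogen and C7. C1-C3 drops to a single bond and C5-C1 rises to a double bond. That double bond is drawn trans, with the cyclopentyl group on C5 and the methylene group on C1, and each of these two carbons bears one hydrogen. Nothing was optimised in a solvent model: the gas-phase geometries are kept, and the energy in such a model is computed on them as they are; the barriers told here are electronic energies, all at B3LYP-D3(BJ)/def2-SVP; barriers are heights above the reactant at its lowest located minimum. The barrier of this step is 32.1 kcal/mol in the gas phase, 32.0 kcal/mol in a conductor-like polarizable continuum model of toluene: the change of medium shifts the barrier by -0.1 kcal/mol. Across the 395 steps counted in this class, the same change of medium shifts the barrier by -1.0 kcal/mol in the median, and by -1.7 kcal/mol to -0.2 kcal/mol in eight of ten; this step is one of the counted; it lies above that span. For a further step that belongs to this class, the barrier in the gas phase less 1.0 kcal/mol serves as the estimate of the one in the conductor-like model of toluene; that estimate has a margin of 0.8 kcal/mol (so far does the span reach from its median); what the margin covers is the shift's spread among the counted steps, not a model's error; the margin of this class is larger than half of its median shift (0.8 kcal/mol against 1.0 kcal/mol): in eight of ten counted steps the barrier shifts the same way, by -1.7 kcal/mol at one end and -0.2 kcal/mol at the other. Carried out on this step, the rule gives 32.1 kcal/mol less 1.0 kcal/mol, that is 31.1 kcal/mol; computed in the conductor-like model of toluene, the barrier is 32.0 kcal/mol, so that 0.9 kcal/mol lies between the two, outside the margin; the barrier in the gas phase, left as it is, lies 0.1 kcal/mol from the value computed in the conductor-like model of toluene: nearer than the rule's estimate.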